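`CC[O-:3].C[S+:9](C)[CH3:7]`

Two bonds to keep in view. O3-C7 forms, C7-S9 breaks. That is the whole change, and I want it pinned down at the start.

Now the structures. The anion is `CC[O-:3]`. O3 carries the negative charge and sits at the end of an ethyl chain. The cation is `C[S+:9](C)[CH3:7]`. S9 carries the positive charge and holds three methyl groups. C7 is one of these methyl carbons. The products are `CC[O:3][CH3:7]` and `C[S:9]C`. In the ether, C7 is bonded to O3. In the sulfide, S9 keeps its two other methyl groups and has no formal charge. Both products are neutral. So a methyl group passes from sulfur to oxygen, and the two formal charges cancel.

My questions, written down and left open. How high is the top of the path? Where on the path does the top lie? How many stages does the path have? At which point does each of the two bonds reach the middle of its change?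

I need conventions next. For bonding, by bond order is meant the Wiberg bond order in the IAO basis, by charge the IAO charge. For energies, the level is B3LYP-D3(BJ)/ma-def2-SVP (with p functions on hydrogen) in a conductor-like polarizable continuum model of acetonitrile and the energies are given in electronic energy, unless something else is named; a barrier is counted from the complex of the two partners; the geometries were optimised in that medium too.

Now I walk the path from the reactant end. I fix my eye on C7 and on its two distances, one to O3 and one to S9. Near the start of the walk, 26% into the stretch of the path in which the bonds change, the electronic energy at B3LYP-D3(BJ)/ma-def2-SVP (with p functions on hydrogen) in a conductor-like polarizable continuum model of acetonitrile stands at 14.9 kcal/mol above the complex of the two partners; O3-C7 is 2.24 Å long (bond order 0.22), C7-S9 is 2.07 Å long (0.72).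

Where is the top? In the calculation, the transition state lies at 35% of the stretch of the path in which the bonds change. As for its character, judged by how far the bond changes have come, the transition state is early. I commit to that and move on.

How high is it? The path itself shows a barrier of 15.6 kcal/mol in electronic energy above the complex of the two partners at B3LYP-D3(BJ)/ma-def2-SVP (with p functions on hydrogen) in a conductor-like polarizable continuum model of acetonitrile. A second energy on the same geometry comes out as a barrier of 20.1 kcal/mol in electronic energy above the complex of the two partners at ωB97M-V/def2-TZVP//B3LYP-D3(BJ)/ma-def2-SVP (with p functions on hydrogen) in a conductor-like polarizable continuum model of acetonitrile.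

Stages next. Is there a resting place between the two ends? Computed along the whole stretch, the path runs in one stage.

Now the midpoints of the two bonds. For the oxygen side, O3-C7 is half changed at 51% of the stretch of the path in which the bonds change. For the sulfur side, C7-S9 is half changed at 45% of that stretch.

One more stop, on the product side of the top. I look again at C7 and at the same two distances, and I check where the energy stands relative to the starting complex. Here, 72% into the stretch of the path in which the bonds change, the electronic energy at B3LYP-D3(BJ)/ma-def2-SVP (with p functions on hydrogen) in a conductor-like polarizable continuum model of acetonitrile stands at 1.3 kcal/mol below the complex of the two partners; O3-C7 is 1.76 Å long (bond order 0.73), C7-S9 is 2.49 Å long (0.18).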